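`[CH:3]#[N+:4][CH2-:5].CC(C)[C:9]#[CH:8]>>CC(C)[C:9]1=[CH:8][CH:3]=[N:4][CH2:5]1`

`[CH:3]#[N+:4][CH2-:5].COC[C:9]#[CH:8]>>COC[C:9]1=[CH:8][CH:3]=[N:4][CH2:5]1`

As drawn, from left to right, either reaction is a 1,3-dipolar cycloaddition of a nitrile ylide to an alkyne.

The isopropyl member and the methoxymethyl member start from the same nitrile ylide, `[CH:3]#[N+:4][CH2-:5]`, in which N4 stands between the terminal carbon C3 and the methylene end C5; N4 carries the formal positive charge and C5 the formal negative charge. The partner in each case is a terminal alkyne, with C8 as its unsubstituted end and C9 as its substituted carbon. Two bonds form, C3-C8 and C5-C9, and the drawing shows none breaking. C8-C9 is drawn triple in the alkyne and double in the product, and C3-N4 triple in the ylide and double in the product. The one group that is changed sits on C9, an atom that gains a bond: the isopropyl member carries an isopropyl group there, `[CH:8]#[C:9]C(C)C`, and the methoxymethyl member a methoxymethyl group, `[CH:8]#[C:9]COC`. C5 ends up as a methylene carbon between N4 and C9. The products are `CC(C)C1=CC=NC1` and `COCC1=CC=NC1`, in the same order. Each is a five-membered ring containing one nitrogen and two double bonds.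

A barrier means, for both members, the height above the separated molecules; at 1.0 kcal/mol or less a gap counts as too close to call; all barriers here are electronic energies in the gas phase; each structure is the one optimised at B3LYP-D3(BJ)/def2-SVP, whatever the level of its energy.

At B3LYP-D3(BJ)/def2-SVP the calculation gives 8.1 kcal/mol for the isopropyl member and 5.4 kcal/mol for the methoxymethyl member: the two lie 2.7 kcal/mol apart, and the methoxymethyl member has the lower barrier.

The isopropyl member comes to a barrier of 9.6 kcal/mol at B3LYP-D3(BJ)/def2-TZVP, the methoxymethyl member to one of 6.7 kcal/mol; the gap is 2.9 kcal/mol, and the lower barrier is the methoxymethyl member's.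

The barriers move by +1.5 kcal/mol for the isopropyl member and by +1.3 kcal/mol for the methoxymethyl member between B3LYP-D3(BJ)/def2-SVP and B3LYP-D3(BJ)/def2-TZVP; with its sign, as the methoxymethyl member's barrier less the isopropyl member's, the gap reads -2.7 kcal/mol and then -2.9 kcal/mol: a move of 0.2 kcal/mol.

With 242 pairs of 245 reactions of this class counted, barriers move by 1.6 kcal/mol in the median, gaps by 0.2 kcal/mol, each taken without its sign; in eight of ten pairs the gap moves by 0.6 kcal/mol at most; of the 167 pairs whose gap is called at B3LYP-D3(BJ)/def2-SVP, the order at B3LYP-D3(BJ)/def2-TZVP is the same in 149, the reverse in none and too close to call in 18; this pair is among those counted.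

For a further pair of this class, the gap at B3LYP-D3(BJ)/def2-TZVP is estimated as the gap at B3LYP-D3(BJ)/def2-SVP, plus or minus 0.6 kcal/mol in eight cases of ten; against a gap's 0.2 kcal/mol, a barrier's own median move is 1.6 kcal/mol: twice as much or more; these numbers leave aside how near either level comes to the truth.

With 0.2 kcal/mol, the move of this pair's gap lies within the allowance of 0.6 kcal/mol; and the order stands: the lower barrier is the methoxymethyl member's at B3LYP-D3(BJ)/def2-SVP and at B3LYP-D3(BJ)/def2-TZVP.

How often such an estimate holds was counted on some computed cases of the class; for further cases it may hold less often.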